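Two amino groups and a hydroxyl group sit on the reacting carbons of this case, one on each of the three, in the reaction `N[C:9](=[O:5])/[C:6](O)=[CH:4]/N>>N[C:9]1=[C:6](O)[CH:4](N)[O:5]1`. The bonds that change in this step: a carbon-oxygen bond forms, a carbon-carbon single bond becomes a double bond, a carbon-carbon double bond becomes a single bond and a carbon-oxygen double bond becomes a single bond; the members of its class, steps that start from one molecule, drawn from a public data set and recomputed here, share this pattern. Membership goes by the changing bonds and by which of them share an atom, not by what else the molecule bears; the largest member has 8 non-hydrogen atoms. The reactant `N/[CH:4]=[C:6](\O)[C:9](N)=[O:5]` is a primary amide with an enol double bond next to its carbonyl carbon. C9 is that carbonyl carbon: it carries one amino group, is doubly bonded to O5 and is singly bonded to C6. C6 bears the hydroxyl group and is doubly bonded to C4, which carries one hydrogen and the second amino group. O5, C9, C6 and C4 form an open chain, and its two ends are the atoms that become bonded. C4-O5 forms. C9-O5 drops to a single bond, C9-C6 rises to a double bond, and C6-C4 drops to a single bond. What is new in the product `N[C:9]1=[C:6](O)[CH:4](N)[O:5]1` is a four-membered ring containing one oxygen: O5 now links C9 to C4, and C4 is a saturated carbon bearing O5, its hydrogen and its amino group. In this class one molecule passes through the saddle point; level, geometries and harmonic frequencies: B3LYP-D3(BJ)/def2-SVP, gas phase; both barriers count from the minimum at the reactant end of the path. Zero-point energy is what a molecule's vibrations keep at absolute zero; a barrier takes in its change from starting point to saddle point. The electronic barrier of this step, 51.3 kcal/mol, becomes 50.6 kcal/mol with zero-point energy: the correction amounts to -0.7 kcal/mol. In the 108 steps counted for this class the median correction is -0.9 kcal/mol, four in five from -1.6 kcal/mol to -0.3 kcal/mol; this step's correction lies inside that range. An estimate for a further step of the class: its electronic barrier with 0.9 kcal/mol taken off, give or take 0.7 kcal/mol; at least four counted steps in five bear that out. The rule's answer for this step is 50.4 kcal/mol, the calculated barrier 50.6 kcal/mol; they part by 0.2 kcal/mol: inside the margin.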